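What is the barrier of the step below, and how does its value move with the level of theory and the medium?

The structures as drawn, `FC(F)(F)/[C:7](=[CH:3]\CCC[CH:4]=[CH2:8])[CH:1]=[CH2:2]>>FC(F)(F)[C:7]1=[CH:1][CH2:2][CH2:8][C@@H:4]2CCC[C@@H:3]21`, put a trifluoromethyl group on C7, which is joined to C1 and doubly bonded to C3. C1 and C2 form a second double bond at the end of the chain. C3 carries a chain of three methylene groups that ends at C4, and C4 is doubly bonded to the methylene end C8. The bonds C3-C4 and C2-C8 form, C3-C7, C1-C2 and C4-C8 each drop to a single bond, and C7-C1 rises to a double bond. The product has a six-membered ring fused to a five-membered ring, and the trifluoromethyl group stays on C7.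

The step drawn here, read from left to right, is an intramolecular Diels-Alder reaction.

The ring fusion at the transition state is cis. The forecaster reasoned that the trifluoromethyl group would matter little to bond formation, with C7 an internal diene carbon. The forecaster argued that this group would make the diene poor in electrons against a plain alkene, so no strong polar acceleration should appear. A short tether should hold the alkene near the diene, but it would also exact some cost in reaching the required geometry. The forecaster judged that the cis fusion would be comfortable for this tether. The barrier was therefore expected to resemble that of an ordinary unactivated intramolecular cycloaddition. The forecaster reasoned that trading two pi bonds for two sigma bonds would be strongly downhill, while the new rings would trim the gain slightly.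

Here the level is ωB97M-V/def2-TZVP//B3LYP-D3(BJ)/def2-SVP in the gas phase, energies are told in electronic energy and a barrier is measured from the reactant at its lowest located minimum, save where something else is named. The calculation arrives at a barrier that comes to 23.9 kcal/mol above the reactant at its lowest located minimum, in electronic energy at ωB97M-V/def2-TZVP//B3LYP-D3(BJ)/def2-SVP in the gas phase. On the height of the saddle point, the blind forecast of 27.0 kcal/mol for the barrier in electronic energy above the reactant at its lowest located minimum at ωB97M-V/def2-TZVP//B3LYP-D3(BJ)/def2-SVP in the gas phase turned out 3.1 kcal/mol too high.

Next comes the level of theory: level after level on the same structures (the saddle point and the minima on both sides, from B3LYP-D3(BJ)/def2-SVP), the barrier in electronic energy above the reactant at its lowest located minimum in the gas phase reads 18.7 kcal/mol at B3LYP-D3(BJ)/def2-SVP, 21.3 kcal/mol at B3LYP-D3(BJ)/def2-TZVP, 18.1 kcal/mol at PBE0-D3(BJ)/def2-TZVP, 25.0 kcal/mol at ωB97X-D/def2-TZVP and 23.9 kcal/mol at ωB97M-V/def2-TZVP. One comparison keeps the functional of the geometries: with B3LYP-D3(BJ)/def2-SVP as the reference, B3LYP-D3(BJ)/def2-TZVP//B3LYP-D3(BJ)/def2-SVP gives a barrier, counted from the reactant at its lowest located minimum, that is 2.6 kcal/mol higher, in electronic energy in the gas phase. Turning to a second functional, with B3LYP-D3(BJ)/def2-SVP as the reference, PBE0-D3(BJ)/def2-TZVP//B3LYP-D3(BJ)/def2-SVP moves the barrier, counted from the reactant at its lowest located minimum, by no more than 0.6 kcal/mol, in electronic energy in the gas phase: the two values count as about the same. For the remaining comparison, with B3LYP-D3(BJ)/def2-SVP as the reference, ωB97X-D/def2-TZVP//B3LYP-D3(BJ)/def2-SVP gives a barrier, counted from the reactant at its lowest located minimum, that is 6.3 kcal/mol higher, in electronic energy in the gas phase.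

The medium is the last setting to vary. Acetonitrile comes first: at B3LYP-D3(BJ)/def2-SVP, in electronic energy, a conductor-like polarizable continuum model of acetonitrile in place of the gas phase moves the barrier, counted from the reactant at its lowest located minimum, by 0.3 kcal/mol: the two values count as about the same. In its second model, at B3LYP-D3(BJ)/def2-SVP, in electronic energy, the SMD (solvation model based on density) continuum model of acetonitrile in place of the gas phase moves the barrier, counted from the reactant at its lowest located minimum, by 0.0 kcal/mol: the two values count as about the same. Toluene comes next: at B3LYP-D3(BJ)/def2-SVP, in electronic energy, a conductor-like polarizable continuum model of toluene in place of the gas phase moves the barrier, counted from the reactant at its lowest located minimum, by 0.2 kcal/mol: the two values count as about the same. In its second model, at B3LYP-D3(BJ)/def2-SVP, in electronic energy, the SMD (solvation model based on density) continuum model of toluene in place of the gas phase moves the barrier, counted from the reactant at its lowest located minimum, by 0.0 kcal/mol: the two values count as about the same.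

The step ends with a -44.5 kcal/mol reaction energy between the minima at the two ends of the path, in electronic energy at ωB97M-V/def2-TZVP//B3LYP-D3(BJ)/def2-SVP in the gas phase. The geometry's own level yields a -41.3 kcal/mol reaction energy between the minima at the two ends of the path, in electronic energy at B3LYP-D3(BJ)/def2-SVP in the gas phase. The two end species give a -43.9 kcal/mol reaction energy between the reactant and the product, each at its lowest located minimum, in electronic energy at ωB97M-V/def2-TZVP//B3LYP-D3(BJ)/def2-SVP in the gas phase. The blind forecast of -38.0 kcal/mol for the reaction energy in electronic energy between the reactant and the product, each at its lowest located minimum at ωB97M-V/def2-TZVP//B3LYP-D3(BJ)/def2-SVP in the gas phase turned out 5.9 kcal/mol too high.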